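`C[C@@:3]12CC[C@@H:4]([CH:5]=[N:8]1)[N:6]=[N:9]2>>C[C:3]1=[N:8][CH:5]=[CH:4]CC1.[N:6]#[N:9]`

`CCS[C@H]1C[C@@H:4]2[CH:5]=[N:8][C@@:3]1(C)[N:9]=[N:6]2>>CCS[C@H]1C[CH:4]=[CH:5][N:8]=[C:3]1C.[N:6]#[N:9]`

The two reactions drawn here belong to one class: read from left to right, each is a retro-Diels-Alder loss of dinitrogen from the bridged adduct of an azine and an alkene or allene.

What stays the same in both reactions is the core of the starting material: a bridged bicyclic compound with C3 and C4 as its bridgeheads. Three bridges join those two atoms: the azo unit N6-N9, the imine unit C5-N8, and a plain two-carbon bridge. C3 carries a methyl group and C4 a hydrogen. In the hydrogen member and the ethylthio member alike, C3-N9 and N6-C4 break, and no bond forms between atoms that were apart. N6-N9 rises to a triple bond, and that pair of nitrogens is the dinitrogen product. C3-N8 and C4-C5 each rise to a double bond, and C5-N8 drops to a single bond. The other product is a six-membered ring with N8 as its one nitrogen and the methyl group still on C3.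

The one change sits on the two-carbon bridge, at the ring carbon bonded directly to C3. In the hydrogen member that carbon is a plain methylene. In the ethylthio member, an ethylthio group, attached through sulfur, replaces one of its hydrogens. The group therefore stands next to a reacting atom, and it stays on that carbon in the ring product.

No structure is optimised anew in the solvent model: the geometries are the gas-phase ones; both members' barriers are counted from the reactant at its lowest located minimum; electronic energy and the level B3LYP-D3(BJ)/def2-SVP apply to every barrier here; two barriers that lie 1.0 kcal/mol or less apart count as too close to call.

The hydrogen member's barrier stands at 7.1 kcal/mol and the ethylthio member's at 8.6 kcal/mol in the gas phase; the gap is 1.5 kcal/mol, and the lower barrier is the hydrogen member's.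

In a conductor-like polarizable continuum model of acetonitrile the barrier is 8.9 kcal/mol for the hydrogen member and 9.5 kcal/mol for the ethylthio member: 0.6 kcal/mol apart, and so too close to call.

The barriers move by +1.8 kcal/mol for the hydrogen member and by +0.9 kcal/mol for the ethylthio member between the gas phase and the conductor-like model of acetonitrile; the gap, the ethylthio member's barrier less the hydrogen member's, goes from +1.5 kcal/mol to +0.6 kcal/mol: a move of 0.9 kcal/mol.

With 416 pairs of 385 reactions of this class counted, 1.7 kcal/mol is the median size of a barrier's move and 0.1 kcal/mol that of a gap's; eight of ten gaps move by 0.3 kcal/mol or less; where the gap is called in the gas phase, in 71 pairs, the order holds in the conductor-like model of acetonitrile in 44, turns in none and is too close to call in 27; this pair is one of those counted.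

If a further pair of this class is in question, what the gap is in the gas phase serves as the estimate in the conductor-like model of acetonitrile, and eight of ten stay within 0.3 kcal/mol of that; a barrier by itself moves by 1.7 kcal/mol in the median, at least twice as far as a gap (0.1 kcal/mol); how true the continuum model is lies outside these numbers.

Here the gap moves by 0.9 kcal/mol, which is beyond the allowance of 0.3 kcal/mol; the hydrogen member has the lower barrier in the gas phase; in the conductor-like model of acetonitrile the two are too close to call.

How often such an estimate holds was counted on some computed cases of the class; for further cases it may hold less often.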